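Bonds to make and bonds to break: that is what you ask of `C[CH:4]([NH:9][CH:1]1CC1)[CH2:3]O>>C/[CH:4]=[NH+:9]\[C-:1]1CC1.O[CH3:3]`. What changes in this step is this: a carbon-hydrogen bond forms, a carbon-carbon bond breaks, a carbon-hydrogen bond breaks and a carbon-nitrogen single bond becomes a double bond; the class of this step holds steps that start from one molecule, taken from two public data sets and computed anew, that share one pattern of such changes with it. In the steps of one class the same bonds change and the same ones share an atom; the members have at most 9 non-hydrogen atoms.

Now read the labels for yourself. What is the starting molecule? It is a single amino alcohol, `C[CH:4]([CH2:3]O)[NH:9][CH:1]1CC1`, and its nitrogen is a secondary amine. N9 carries one hydrogen and two carbon groups. On one side stands C1, a member of a three-membered ring, and C1 bears the hydrogen H1. On the other side stands C4, which bears a hydrogen, a methyl group and C3, the carbon of a hydroxymethyl group. Which hydrogen changes partners? It is H1: C1-H1 breaks and C3-H1 forms. Which carbon-carbon bond is lost? C4-C3 breaks. And the nitrogen? C4-N9 rises to a double bond. What comes out? You get two molecules from one: methanol, `[CH3:3]O`, with C3 as its carbon, and a partner, `C/[CH:4]=[NH+:9]\[C-:1]1CC1`, in which N9 bears a formal positive charge and C1 a formal negative charge. Where does C4 end up? It bears the methyl group, a hydrogen and its double bond to N9.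

In this class one molecule passes through the saddle point; its barriers here are measured from the minimum at the reactant end of the path, at B3LYP-D3(BJ)/def2-SVP, on that level's own geometries and harmonic frequencies, the gas ideal at 1 atm, 298.15 K. From electronic to Gibbs free energy a barrier adds three changes: zero-point energy, thermal enthalpy, and entropy times minus the temperature. In electronic energy the barrier is 83.5 kcal/mol, in free energy 77.3 kcal/mol: this step's correction comes to -6.2 kcal/mol. Taken alone the entropy term amounts to -0.7 kcal/mol; with one molecule, translation is kept and rotation nearly so, and what changes is vibration. Four in five of 38 counted steps of the class show a correction from -7.3 kcal/mol to -3.7 kcal/mol, median -5.9 kcal/mol; this step's correction lies inside that range. The rule to carry over: electronic barrier less 5.9 kcal/mol gives the barrier in free energy, within 2.2 kcal/mol for at least four in five counted steps. What the median correction gives here, 77.6 kcal/mol, misses the computed 77.3 kcal/mol by 0.3 kcal/mol: inside the margin. On the same geometries the more reliable ωB97M-V/def2-TZVP gives this step an electronic barrier of 92.0 kcal/mol.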